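Given `C[C:2](=[O:8])[C:9](c1ccccn1)=[C:10]=[O:7].C1C[C:1](=[O:5])C1>>C[C:2]1=[C:9](c2ccccn2)[C:10](=[O:7])[O:5][C:1]2(CCC2)[O:8]1`, which changes come with the making of O8-C1 and C10-O5, and what correction does the barrier of this step carry?

As drawn, from left to right, this step is a [4+2] cycloaddition of an alpha-oxoketene with a carbonyl compound to a 1,3-dioxin-4-one.

Two new single bonds have to be made, O8-C1 and C10-O5, and each joins one molecule to the other. The ketene `C[C:2](=[O:8])[C:9](c1ccccn1)=[C:10]=[O:7]` holds four of its reacting atoms in a chain: O8 is doubly bonded to C2, C2 is singly bonded to C9, and C9 is doubly bonded to C10. Beyond the chain, C2 bears a methyl group, and C9 bears a pyridine ring, joined through the ring carbon next to the nitrogen. C10 bears only O7 beyond C9, by a double bond. The ketone `C1C[C:1](=[O:5])C1` is cyclobutanone, a ring of four carbons in which C1 holds O5 by a double bond. C1 bears nothing beyond O5 and its two ring neighbours.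

O8-C1 forms at one end of the chain and C10-O5 at the other. Within the chain, O8-C2 drops to a single bond, C2-C9 rises to a double bond, and C9-C10 drops to a single bond. In the ketone, C1-O5 drops to a single bond. O7 is drawn doubly bonded to C10 on both sides of the arrow.

The product `C[C:2]1=[C:9](c2ccccn2)[C:10](=[O:7])[O:5][C:1]2(CCC2)[O:8]1` has a new six-membered ring of O8, C2, C9, C10, O5 and C1. C1 now bears both O5 and O8 and is the one atom shared with the four-membered carbocycle. C2 and C9 carry the ring's carbon-carbon double bond, and C10 bears O7, O5 and C9.

Both barriers count from the separated molecules, at B3LYP-D3(BJ)/def2-SVP in the gas phase, with geometries and harmonic frequencies of that level; in this class two molecules meet at the saddle point. Zero-point energy is what a molecule's vibrations keep at absolute zero; a barrier takes in its change from starting point to saddle point. The barrier goes from 3.5 kcal/mol in electronic energy to 5.0 kcal/mol with zero-point energy: by +1.5 kcal/mol. 66 reactions of the class are counted: their median correction is +1.8 kcal/mol, and four of five run from +1.4 kcal/mol to +2.2 kcal/mol. Among these reactions a correction of +1.8 kcal/mol brought the electronic barrier to the one with zero-point energy, within a margin of 0.4 kcal/mol, in at least four cases in five. 3.5 kcal/mol plus 1.8 kcal/mol makes 5.3 kcal/mol; computed: 5.0 kcal/mol; the gap, 0.3 kcal/mol, lies inside the margin.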